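`O=c1o[cH:6][cH:2][cH:7][cH:4]1.Cc1ccc([CH:9]=[CH2:3])cc1>>Cc1ccc([C@H:9]2[C@@H:4]3C(=O)O[C@@H:6]([CH:2]=[CH:7]3)[CH2:3]2)cc1`

`O=c1o[cH:6][cH:2][cH:7][cH:4]1.F[CH:9]=[CH2:3]>>O=C1O[C@@H:6]2[CH:2]=[CH:7][C@H:4]1[C@@H:9](F)[CH2:3]2`

Read from left to right, both reactions drawn here are of one class: each is a Diels-Alder reaction of a 2-pyrone with an alkene.

The single change between the two structures stands on the alkene carbon C9, an atom that gains a bond: the 4-methylphenyl member carries there a benzene ring with a methyl group para to the point of attachment, and the fluoro member carries a fluorine atom. All else is common to both reactions. The pyrone is an unsaturated cyclic ester, with a carbonyl group on the carbon next to the ring oxygen. Its other four ring carbons form the diene, which runs C4, C7, C2, C6; C4 is bonded to the carbonyl carbon and C6 to the ring oxygen. The alkene partner has C9 doubly bonded to C3, a methylene end with no substituent. Two bonds form, C4-C9 and C6-C3, and no connection between atoms is lost. C9-C3 drops to a single bond, C4-C7 drops to a single bond, C2-C6 drops to a single bond, and C7-C2 rises to a double bond. Each product is a bridged bicyclic lactone: the bridgehead atoms C4 and C6 are linked by three bridges of two atoms each, namely C7-C2, C9-C3, and the carbonyl carbon with the ring oxygen. The varied group remains on C9 in the product.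

No structure is optimised anew for either level: the geometries are those of B3LYP-D3(BJ)/def2-SVP; the zero of both barriers is the separated molecules; gaps of 1.0 kcal/mol or less are left uncalled; the barriers are given in electronic energy, in the gas phase. The 4-methylphenyl member comes to a barrier of 17.7 kcal/mol at M06-2X/def2-TZVP, the fluoro member to one of 20.8 kcal/mol: the two lie 3.1 kcal/mol apart, and the 4-methylphenyl member has the lower barrier. For the 4-methylphenyl member the barrier at ωB97M-V/def2-TZVP is 18.0 kcal/mol, for the fluoro member it is 21.5 kcal/mol; the 4-methylphenyl member's is the lower by 3.5 kcal/mol. With the change of level the 4-methylphenyl member's barrier moves by +0.3 kcal/mol and the fluoro member's by +0.7 kcal/mol; the fluoro member's barrier less the 4-methylphenyl member's makes a gap of +3.1 kcal/mol before the change and of +3.5 kcal/mol after, a move of 0.4 kcal/mol. Over 178 counted pairs, made of 125 reactions of this class, barriers move by 0.3 kcal/mol in the median, gaps by 0.2 kcal/mol, each taken without its sign; in eight of ten pairs the gap moves by 0.4 kcal/mol at most; counted over the 123 pairs whose gap is called at M06-2X/def2-TZVP: the same order at ωB97M-V/def2-TZVP in 121, the other order in none, too close to call in 2; this pair is among those counted. As for a further pair of this class, the gap at M06-2X/def2-TZVP stands for the gap at ωB97M-V/def2-TZVP, give or take 0.4 kcal/mol in eight cases of ten; the barriers themselves move somewhat further: 0.3 kcal/mol in the median against 0.2 kcal/mol, less than twice as far; how true either level is lies outside these numbers. The gap of this pair moves by 0.4 kcal/mol, which lies within the 0.4 kcal/mol that covers eight cases of ten; the order of the two holds, with the 4-methylphenyl member the lower at M06-2X/def2-TZVP as at ωB97M-V/def2-TZVP.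

How often such an estimate holds was counted on some computed cases of the class; for further cases it may hold less often.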